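Two new carbon-carbon bonds have to be made when `C=C/[CH:6]=[N+:5](/C)[CH2-:8]` meets `c1coc([C:1]#[CH:3])n1`, and the open matter is how they pair up. In the first partner C6 carries the vinyl group and C8 is the methylene end, with N5 between them. In the second, C1 carries the oxazole ring and C3 carries hydrogen. Whichever pairing is taken, C6-N5 drops to a single bond, and C1-C3, triple in the alkyne, is drawn double in the product.

The substituted carbon at substituted carbon path joins C6 to C1 and C8 to C3, as drawn in `C=C/[CH:6]=[N+:5](/C)[CH2-:8].c1coc([C:1]#[CH:3])n1>>C=C[C@@H:6]1[N:5](C)[CH2:8][CH:3]=[C:1]1c1ncco1`. Its product is `C=C[C@H:6]1[C:1](c2ncco2)=[CH:3][CH2:8][N:5]1C`. The substituted carbon at unsubstituted carbon path joins C6 to C3 and C8 to C1, as drawn in `C=C/[CH:6]=[N+:5](/C)[CH2-:8].c1coc([C:1]#[CH:3])n1>>C=C[C@H:6]1[N:5](C)[CH2:8][C:1](c2ncco2)=[CH:3]1`. Its product is `C=C[C@@H:6]1[CH:3]=[C:1](c2ncco2)[CH2:8][N:5]1C`. Both products contain a ring of five atoms, built from N5, C6, C8, C1 and C3. They differ in the neighbour of the oxazole-bearing C1: C6 on one path, C8 on the other.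

Three questions are open. How far have the new bonds come at each transition state? How high is each barrier? Do the two saddle points differ in character, and in what respect?

On either path the reacting atoms form a ring of five atoms at the transition state. The optimised structure of the substituted carbon at substituted carbon path has lengths of 2.82 Å for C6-C1 and 2.32 Å for C8-C3 at the transition state of the substituted carbon at substituted carbon path. Distances alone leave open how much bonding has developed, and for that the measure is the bond order. By bond order is meant the Wiberg bond order in the IAO basis, at B3LYP-D3(BJ)/def2-SVP. On that measure, the two forming bonds have made 16% of their change in bond order on average at the transition state of the substituted carbon at substituted carbon path.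

The second path is read in the same way. Its saddle point has lengths of 2.36 Å for C6-C3 and 2.50 Å for C8-C1 at the transition state of the substituted carbon at unsubstituted carbon path. Here the two forming bonds have made 20% of their change in bond order on average.

Next comes the height of each barrier. Unless something else is named, an energy here is an electronic energy at ωB97M-V/def2-TZVP on geometries from B3LYP-D3(BJ)/def2-SVP in the gas phase and a barrier is counted from the separated molecules. For the two paths, the barrier in electronic energy above the separated molecules at ωB97M-V/def2-TZVP//B3LYP-D3(BJ)/def2-SVP in the gas phase on the substituted carbon at unsubstituted carbon path, -2.3 kcal/mol, and that on the substituted carbon at substituted carbon path, -2.2 kcal/mol, are about the same. Placed on one scale, the barrier in electronic energy above the separated molecules at ωB97M-V/def2-TZVP//B3LYP-D3(BJ)/def2-SVP in the gas phase of the substituted carbon at substituted carbon path and that of the substituted carbon at unsubstituted carbon path lie 0.1 kcal/mol apart, which counts as about the same. As to a choice between them, the substituted carbon at unsubstituted carbon path and the substituted carbon at substituted carbon path lie too close to name a winner.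

What, then, sets the two transition states apart? Their position along the path is one question: the transition state is early in both paths. The extent of bonding is another, and the calculation has the mean share of their change in bond order that the two forming bonds have made at the transition state of the substituted carbon at unsubstituted carbon path, 20%, and that at the transition state of the substituted carbon at substituted carbon path, 16%, are about the same. How evenly do the two new bonds develop within each structure? In the computed saddle points, the synchronicity at the transition state of the substituted carbon at unsubstituted carbon path, 0.87, is larger than that at the transition state of the substituted carbon at substituted carbon path, 0.53.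

Each path ends in its own ring, and the two ends can be compared as well: the reaction energy in electronic energy between the separate, relaxed molecules of the two sides at ωB97M-V/def2-TZVP//B3LYP-D3(BJ)/def2-SVP in the gas phase on the substituted carbon at unsubstituted carbon path, -88.5 kcal/mol, is lower than that on the substituted carbon at substituted carbon path, -87.2 kcal/mol. The level used for the geometries supplies a second pair of barriers for the reader to set beside the first: the barrier in electronic energy above the separated molecules at B3LYP-D3(BJ)/def2-SVP in the gas phase on the substituted carbon at unsubstituted carbon path, -3.9 kcal/mol, is higher than that on the substituted carbon at substituted carbon path, -6.6 kcal/mol.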